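In `CS(=O)(=O)[N:7]=[N+:3]=[N-:6].C[C:4]#[CH:5]>>CS(=O)(=O)[n:7]1[n:3][n:6][c:4](C)[cH:5]1`, a methylsulfonyl group sits on N7 of the azide chain, N3 stands in the middle of that chain and N6 is its free end. The alkyne carries a methyl group on C4 and a hydrogen on C5. N7-C5 and N6-C4 are the two bonds that form. The product is a five-membered ring with three nitrogen atoms in a row. The step drawn here, read from left to right, is a 1,3-dipolar cycloaddition of an azide to an alkyne.

The forecaster reasoned that the sulfonyl group would activate the azide somewhat relative to an alkyl azide. The methyl group should activate the alkyne only weakly. From the structures one would therefore expect a barrier somewhat below that of a plain alkyl azide with a plain alkyne. The forecaster also reasoned that two pi bonds would give way to two new bonds, and that the new ring would add further stabilisation. The sulfonyl group on the ring nitrogen should not change this much, so the step should release a great deal of energy.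

For the energies that come next, here the level is ωB97M-V/def2-TZVP//B3LYP-D3(BJ)/def2-SVP in the gas phase, energies are told in electronic energy and a barrier is measured from the separated molecules, save where something else is named. The calculation finds a barrier that comes to 20.4 kcal/mol above the separated molecules, in electronic energy at ωB97M-V/def2-TZVP//B3LYP-D3(BJ)/def2-SVP in the gas phase. The blind forecast of 22.0 kcal/mol for the barrier in electronic energy above the separated molecules at ωB97M-V/def2-TZVP//B3LYP-D3(BJ)/def2-SVP in the gas phase proved 1.6 kcal/mol too high, which counts as a hit.

Zero-point energy is the first correction to the bare electronic energy, with a barrier that comes to 21.4 kcal/mol above the separated molecules, in electronic energy with zero-point energy at ωB97M-V/def2-TZVP//B3LYP-D3(BJ)/def2-SVP in the gas phase. Enthalpy comes next, with a barrier that comes to 20.9 kcal/mol above the separated molecules, in enthalpy at ωB97M-V/def2-TZVP//B3LYP-D3(BJ)/def2-SVP in the gas phase. Free energy then brings a barrier that comes to 32.5 kcal/mol above the separated molecules, in free energy (harmonic, 1 atm) at ωB97M-V/def2-TZVP//B3LYP-D3(BJ)/def2-SVP in the gas phase. The treatment of low modes after Grimme places the entropy of each vibration between that of a harmonic oscillator and that of a free rotor, the softer the vibration the closer to the rotor, while zero-point energy and enthalpy stay harmonic. That treatment yields a barrier that comes to 32.9 kcal/mol above the separated molecules, in free energy (low modes after Grimme, 1 atm) at ωB97M-V/def2-TZVP//B3LYP-D3(BJ)/def2-SVP in the gas phase. Turning to the other standard state, the harmonic treatment gives a barrier that comes to 30.6 kcal/mol above the separated molecules, in free energy (harmonic, 1 M) at ωB97M-V/def2-TZVP//B3LYP-D3(BJ)/def2-SVP in the gas phase. The same standard state with the Grimme treatment gives a barrier that comes to 31.0 kcal/mol above the separated molecules, in free energy (low modes after Grimme, 1 M) at ωB97M-V/def2-TZVP//B3LYP-D3(BJ)/def2-SVP in the gas phase.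

The next thing to vary is the level of theory on fixed structures. Keeping the structures of the saddle point and of the minima on both sides as B3LYP-D3(BJ)/def2-SVP gave them, the barrier in electronic energy above the separated molecules in the gas phase is 14.6 kcal/mol at B3LYP-D3(BJ)/def2-SVP, 18.5 kcal/mol at B3LYP/6-31G(d), 19.8 kcal/mol at ωB97X-D/6-311+G(d,p), 18.9 kcal/mol at ωB97X-D/def2-SVP and 20.4 kcal/mol at ωB97M-V/def2-TZVP. Taken against the geometry's own level, going from B3LYP-D3(BJ)/def2-SVP to B3LYP/6-31G(d)//B3LYP-D3(BJ)/def2-SVP, in electronic energy in the gas phase, raises the barrier, counted from the separated molecules, by 3.9 kcal/mol. In the same comparison, going from B3LYP-D3(BJ)/def2-SVP to ωB97X-D/def2-SVP//B3LYP-D3(BJ)/def2-SVP, in electronic energy in the gas phase, raises the barrier, counted from the separated molecules, by 4.3 kcal/mol. Likewise, going from B3LYP-D3(BJ)/def2-SVP to ωB97X-D/6-311+G(d,p)//B3LYP-D3(BJ)/def2-SVP, in electronic energy in the gas phase, raises the barrier, counted from the separated molecules, by 5.2 kcal/mol.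

Solvent enters last, through continuum models. The barrier, counted from the separated molecules, rises by 1.6 kcal/mol on the way from the gas phase into a conductor-like polarizable continuum model of toluene, at B3LYP-D3(BJ)/def2-SVP, in electronic energy. With the other model of that solvent, the barrier, counted from the separated molecules, moves by 0.4 kcal/mol on the way from the gas phase into the SMD (solvation model based on density) continuum model of toluene, at B3LYP-D3(BJ)/def2-SVP, in electronic energy: the two values count as about the same. Turning to the second solvent, the barrier, counted from the separated molecules, rises by 2.9 kcal/mol on the way from the gas phase into a conductor-like polarizable continuum model of acetonitrile, at B3LYP-D3(BJ)/def2-SVP, in electronic energy. Finally, the barrier, counted from the separated molecules, rises by 1.8 kcal/mol on the way from the gas phase into the SMD (solvation model based on density) continuum model of acetonitrile, at B3LYP-D3(BJ)/def2-SVP, in electronic energy.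

The path ends with a -61.7 kcal/mol reaction energy between the minima at the two ends of the path, in electronic energy at ωB97M-V/def2-TZVP//B3LYP-D3(BJ)/def2-SVP in the gas phase. The geometry's own level gives a -60.4 kcal/mol reaction energy between the minima at the two ends of the path, in electronic energy at B3LYP-D3(BJ)/def2-SVP in the gas phase. The separated species show a -65.7 kcal/mol reaction energy between the separate, relaxed molecules of the two sides, in electronic energy at ωB97M-V/def2-TZVP//B3LYP-D3(BJ)/def2-SVP in the gas phase. The blind forecast of -58.0 kcal/mol for the reaction energy in electronic energy between the separate, relaxed molecules of the two sides at ωB97M-V/def2-TZVP//B3LYP-D3(BJ)/def2-SVP in the gas phase proved 7.7 kcal/mol too high.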